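One group is swapped and nothing else: the chloro member starts from `O=c1occcc1Cl`, the trifluoromethyl member from `O=c1occcc1C(F)(F)F`, and both meet the same alkyne, `C#CC1CC1`. The chloro reaction as drawn is `O=c1o[cH:3][cH:8][cH:2][c:7]1Cl.C1CC1[C:9]#[CH:4]>>O=C1O[C@H:3]2[CH:8]=[CH:2][C@:7]1(Cl)[C:9](C1CC1)=[CH:4]2`. Two bonds form, C7-C9 and C3-C4, and the trifluoromethyl member forms the same pair. In the drawn product, C3 and C7 are joined through C8 and C2, through C4 and C9, and through the ester unit. C2-C8 is drawn as a double bond there, and C9-C4 drops to a double bond from the triple bond of the alkyne.

The swapped group sits directly on C7, an atom that gains a new bond. C3, the other ring carbon that gains one, stands across the ring from it. What does a swap at that carbon do to the barrier? Does the bond at C7 shift, or does C3-C4 shift as well? Where does the step end?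

For the energies, the level is ωB97M-V/def2-TZVP//B3LYP-D3(BJ)/def2-SVP in the gas phase and the energies are given in electronic energy, unless something else is named; a barrier is counted from the separated molecules. In the calculation, from the chloro member to the trifluoromethyl member the barrier in electronic energy above the separated molecules at ωB97M-V/def2-TZVP//B3LYP-D3(BJ)/def2-SVP in the gas phase goes up by 2.0 kcal/mol, from 20.7 kcal/mol to 22.7 kcal/mol.

Now the two transition states. For what comes next, bond orders are Wiberg bond orders in the IAO basis, at B3LYP-D3(BJ)/def2-SVP. The swapped group stands on C7. The bond to look at next is C7-C9. How long is it at each saddle point? In the optimised structures, C7-C9 at the transition state of the trifluoromethyl member, 2.90 Å, is longer than that bond at the transition state of the chloro member, 2.63 Å. How far has it come? By the computed bond orders, the share of its change in bond order that C7-C9 has made at the transition state of the chloro member, 19%, and that at the transition state of the trifluoromethyl member, 16%, are about the same.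

Then C3-C4, the bond made by the alkyne carbon that carries hydrogen. Here the calculation has it that C3-C4 at the transition state of the chloro member, 1.97 Å, is longer than that bond at the transition state of the trifluoromethyl member, 1.86 Å. Its progress reads differently from that of the other bond: the share of its change in bond order that C3-C4 has made at the transition state of the trifluoromethyl member, 54%, is larger than that at the transition state of the chloro member, 47%.

Which of the two new bonds has come further within each member? Computed for the chloro member, at the transition state of the chloro member, C7-C9 is less advanced than C3-C4. The partner structure shows the same kind of split: at the transition state of the trifluoromethyl member, C3-C4 is further along than C7-C9. Seen along the whole path, the transition state is early in both members.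

The step ends at the bridged products. For that end of the path, the calculation has it that the reaction energy in electronic energy between the separate, relaxed molecules of the two sides at ωB97M-V/def2-TZVP//B3LYP-D3(BJ)/def2-SVP in the gas phase for the chloro member, -38.8 kcal/mol, and that for the trifluoromethyl member, -39.4 kcal/mol, are about the same.

Does the C7-C9 distance at the transition state go along with the barrier?

In this pair the lower barrier in electronic energy above the separated molecules at ωB97M-V/def2-TZVP//B3LYP-D3(BJ)/def2-SVP in the gas phase goes with the shorter C7-C9 distance at the transition state.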